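The drawing of `[H]/N=[CH:6]\[C:1](O)=[CH:8]/C>>C[CH2:8][C:1](O)=[C:6]=N` puts a hydroxyl group on C1, a methyl group and one hydrogen on C8, and on C6 the hydrogen H6 and a nitrogen that bears one hydrogen of its own. The steps of one class all share one pattern of changing bonds between the same elements; in this step a carbon-hydrogen bond forms, a carbon-hydrogen bond breaks, a carbon-carbon single bond becomes a double bond and a carbon-carbon double bond becomes a single bond; the members are steps that start from one molecule, taken from a public data set and computed anew. Of a structure only the changing bonds, and which of them have an atom in common, decide on membership; 8 non-hydrogen atoms is the largest member's size. The reactant is an open chain of four carbon atoms that ends in that nitrogen. Its imine carbon, C6, is joined by a single bond to C1, and C1 by a double bond to C8, so an enol unit stands directly beside the imine. H6 is the atom that changes partner: the C6-H6 bond breaks and the C8-H6 bond forms, and these two carbons share the neighbour C1. In the same step C1-C6 rises to a double bond and C1-C8 drops to a single bond. At the saddle point the reacting atoms C1, C6, C8 and H6 form a ring of four atoms. New in the product `C[CH2:8][C:1](O)=[C:6]=N` is the run of two adjacent double bonds through C6, which now bears no hydrogen; C8 bears two hydrogens and the methyl group, and C1 now bears the resulting ethyl group and the hydroxyl group. In this class one molecule passes through the saddle point; level, geometries and harmonic frequencies: B3LYP-D3(BJ)/def2-SVP; an ideal gas, 298.15 K, 1 atm; barriers count from the minimum at the reactant end of the path. Zero-point energy, thermal enthalpy and entropy all change on the way up; the first two changes, and minus the temperature times the third, make the electronic barrier a free energy of activation. For this step the calculation gives 77.4 kcal/mol in electronic energy and 73.8 kcal/mol in free energy: its correction is -3.6 kcal/mol. Over 194 counted steps of the class: a median correction of -3.8 kcal/mol, -4.5 kcal/mol to -2.9 kcal/mol for four in five; this step's correction lies inside that range. With only the electronic barrier of a further step in hand: take off 3.8 kcal/mol, keep 0.9 kcal/mol as margin; at least four of five counted steps lay inside. For this step the median correction gives 73.6 kcal/mol, the computed barrier 73.8 kcal/mol: a gap of 0.2 kcal/mol, inside the margin.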